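Read from the drawn structures, the nitrile oxide `CC(=O)[C:7]#[N+:8][O-:2]` carries an acetyl group on C7, which is joined to N8, and N8 in turn bears the formally negative O2. Its partner, `[CH2:9]=[C:1](C)[N+](=O)[O-]`, has a methyl group and a nitro group on C1 and an unsubstituted methylene end at C9. In the product `CC(=O)[C:7]1=[N:8][O:2][C@@:1](C)([N+](=O)[O-])[CH2:9]1` a ring of five atoms has closed: C7-C9 forms and O2-C1 forms, and C1 becomes a carbon with four non-hydrogen neighbours. The C9-C1 bond drops to a single bond, while the C7-N8 triple bond drops to a double bond next to the acetyl group.

From these structures alone, the forecaster reasoned that both partners are depleted of electrons by their substituents, so that neither frontier interaction should be strong. It reasoned that this would place the barrier above that of a nitrile oxide with a simple alkene. Building the fully substituted centre at C1 and giving up the conjugation of the nitro group with the alkene were expected to add to the cost. The forecaster thought that a polarised alkene and an uneven making of the two bonds would keep the climb within bounds. For the energy of the reaction, the forecaster argued that trading pi bonds for two sigma bonds should release much energy, that the acetyl group would keep its conjugation, and that the nitro group would forfeit its own.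

The convention comes before any value: barriers are counted from the separated molecules; unless something else is named they are given in electronic energy, in the gas phase, at ωB97M-V/def2-TZVP//B3LYP-D3(BJ)/def2-SVP. For this saddle point the calculation gives a barrier in electronic energy above the separated molecules at ωB97M-V/def2-TZVP//B3LYP-D3(BJ)/def2-SVP in the gas phase that comes to 8.2 kcal/mol. On the height of the climb, the blind forecast of 12.0 kcal/mol for the barrier in electronic energy above the separated molecules at ωB97M-V/def2-TZVP//B3LYP-D3(BJ)/def2-SVP in the gas phase came out 3.8 kcal/mol too high. The product side is characterised by a reaction energy in electronic energy between the separate, relaxed molecules of the two sides at ωB97M-V/def2-TZVP//B3LYP-D3(BJ)/def2-SVP in the gas phase that comes to -55.7 kcal/mol. The blind forecast of -42.0 kcal/mol for the reaction energy in electronic energy between the separate, relaxed molecules of the two sides at ωB97M-V/def2-TZVP//B3LYP-D3(BJ)/def2-SVP in the gas phase came out 13.7 kcal/mol too high.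

The same saddle point can be quoted differently once the method is varied: on the geometries optimised at B3LYP-D3(BJ)/def2-SVP, the saddle point's and those of the minima on both sides, the barrier in electronic energy above the separated molecules in the gas phase comes to 3.4 kcal/mol at B3LYP-D3(BJ)/def2-SVP, 6.1 kcal/mol at B3LYP-D3(BJ)/def2-TZVP, 6.6 kcal/mol at M06-2X/6-31G(d), 8.7 kcal/mol at ωB97X-D/6-311+G(d,p) and 8.2 kcal/mol at ωB97M-V/def2-TZVP. Taking the shifts one at a time, set against B3LYP-D3(BJ)/def2-SVP, B3LYP-D3(BJ)/def2-TZVP//B3LYP-D3(BJ)/def2-SVP raises the barrier, counted from the separated molecules, by 2.7 kcal/mol, both in electronic energy in the gas phase. With the second functional, set against B3LYP-D3(BJ)/def2-SVP, M06-2X/6-31G(d)//B3LYP-D3(BJ)/def2-SVP raises the barrier, counted from the separated molecules, by 3.1 kcal/mol, both in electronic energy in the gas phase. Finally, set against B3LYP-D3(BJ)/def2-SVP, ωB97X-D/6-311+G(d,p)//B3LYP-D3(BJ)/def2-SVP raises the barrier, counted from the separated molecules, by 5.2 kcal/mol, both in electronic energy in the gas phase.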